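`C/[N:6]=[N+:4](\C)[N-:1]C1CCC1.FC(F)(F)[C:9]#[CH:2]`

A methyl group sits on N6 and another on the central N4 of `C/[N:6]=[N+:4](\C)[N-:1]C1CCC1`, and a cyclobutyl ring, four carbons in all, is attached through one of its carbons to N1 at the other end of the same three-nitrogen chain. This molecule is neutral overall, with formal charges on two of its nitrogens: N6 is doubly bonded to N4, N4 carries a formal positive charge, and N1, singly bonded to N4, carries a formal negative charge. The second molecule, `FC(F)(F)[C:9]#[CH:2]`, is an alkyne with a carbon-carbon triple bond between C9 and C2. C9 bears the trifluoromethyl group, while C2 is the terminal carbon of the alkyne and bears a hydrogen atom. The two ends of the nitrogen chain add across the two alkyne carbons. At the substituted carbon, N6-C9 forms, and at the terminal carbon, N1-C2 forms in the same step, with the reacting atoms making a ring of five at the transition state. N6-N4 drops to a single bond, and C9-C2 drops to a double bond. The product, `C[N:6]1[N:4](C)[N:1](C2CCC2)[CH:2]=[C:9]1C(F)(F)F`, contains a new five-membered ring of three nitrogens and two carbons, and it carries no formal charges.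

This reaction's class has a card (a summary in numbers, counted over reactions of one class), which rests on 46 reactions of our own computing; each is, as drawn, a 1,3-dipolar cycloaddition of an azimine to an alkyne; without exception they pair an azimine that bears methyl groups on its middle nitrogen and one end nitrogen and a group on the other, with a terminal alkyne; where a reaction has more than one path, the card counts the one that bonds the substituted carbon of the alkyne to the methyl-bearing end nitrogen of the dipole; in all they have 15 to 19 non-hydrogen atoms. The setting: electronic energy, ωB97M-V/def2-TZVP//B3LYP-D3(BJ)/def2-SVP, the gas phase; a barrier is measured from the separated molecules. The card's median barrier is 13.3 kcal/mol, and eight of ten of its barriers lie between 10.8 kcal/mol and 17.9 kcal/mol. Estimating each member by the median of all the others gives a mean absolute error of 2.4 kcal/mol, and 48% of the members come out within two kcal/mol. The card's estimate for this reaction, made without it, comes to 13.3 kcal/mol. The barrier that the calculation finds for this reaction is 10.8 kcal/mol. That lies at the lower edge of the span of the card's middle eight tenths, within 0.1 kcal/mol of that end. The estimate is 2.5 kcal/mol too high; this miss is about as large as the card's mean error, 2.4 kcal/mol. At the saddle point, for N6-C9 eight of ten of the card's reactions have 2.08 Å to 2.27 Å, the card estimates 2.13 Å, and the calculation gives 2.18 Å; for N1-C2 eight of ten of the card's reactions have 2.05 Å to 2.25 Å, the card estimates 2.16 Å, and the calculation gives 2.13 Å. In the calculation N6-C9 is the longer of the two forming bonds; the estimate has them equally long to within 0.03 Å.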